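The bonds we have to make and break can all be read off this drawing: `CC(C)(C)C(=O)[CH:9]=[CH2:10].FC(F)(F)[C:6](=[O:4])[O:8][OH:2]>>CC(C)(C)C(=O)[C@@H:9]1[CH2:10][O:2]1.FC(F)(F)[C:6]([OH:4])=[O:8]`. C10-O2 and C9-O2 form, O2-O8 breaks, O2-H2 breaks, and H2-O4 forms. C10-C9 drops to a single bond, C6-O4 drops to a single bond, and O8-C6 rises to a double bond. O2 ends up bonded to both C9 and C10, so a three-membered ring closes, and the peracid leaves as the plain acid. The step drawn here, read from left to right, is an epoxidation of an alkene by a peracid (the Prilezhaev reaction).

We optimise the saddle point and the minima on both sides at B3LYP-D3(BJ)/def2-SVP in the gas phase. In the calculation the saddle point is s-cis: the non-reacting carbonyl group on C9 has its oxygen on the same side of its bond to C9 as the double bond C10-C9. Every other level on our board is a single point on those geometries. So how high is the barrier for this one saddle point, and what number stands beside it at each other level? By how much does each number differ from the one at the geometry's own level?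

Before we write down any energy, we fix the convention: energies are given in electronic energy at B3LYP-D3(BJ)/def2-SVP in the gas phase and a barrier is counted from the separated molecules, unless something else is named. The saddle point as optimised has a 9.2 kcal/mol barrier in electronic energy above the separated molecules at B3LYP-D3(BJ)/def2-SVP in the gas phase. Our first single point gives a 7.6 kcal/mol barrier in electronic energy above the separated molecules at B3LYP-D3(BJ)/6-31G(d)//B3LYP-D3(BJ)/def2-SVP in the gas phase. Beside it we write a 25.6 kcal/mol barrier in electronic energy above the separated molecules at M06-2X/def2-TZVP//B3LYP-D3(BJ)/def2-SVP in the gas phase. The next entry on the board is a 21.0 kcal/mol barrier in electronic energy above the separated molecules at ωB97M-V/def2-TZVP//B3LYP-D3(BJ)/def2-SVP in the gas phase. For the same saddle point we then have a 19.2 kcal/mol barrier in electronic energy above the separated molecules at ωB97X-D/def2-SVP//B3LYP-D3(BJ)/def2-SVP in the gas phase. The last entry is a 17.7 kcal/mol barrier in electronic energy above the separated molecules at ωB97X-D/6-311+G(d,p)//B3LYP-D3(BJ)/def2-SVP in the gas phase.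

Now the two ends of the step, the epoxide and the acid against the alkene and the peracid. The calculation gives a reaction energy of -48.6 kcal/mol in electronic energy between the separate, relaxed molecules of the two sides at B3LYP-D3(BJ)/def2-SVP in the gas phase. Our first single point has a reaction energy of -46.5 kcal/mol in electronic energy between the separate, relaxed molecules of the two sides at B3LYP-D3(BJ)/6-31G(d)//B3LYP-D3(BJ)/def2-SVP in the gas phase. Next we write a reaction energy of -54.3 kcal/mol in electronic energy between the separate, relaxed molecules of the two sides at M06-2X/def2-TZVP//B3LYP-D3(BJ)/def2-SVP in the gas phase. The board then carries a reaction energy of -50.3 kcal/mol in electronic energy between the separate, relaxed molecules of the two sides at ωB97M-V/def2-TZVP//B3LYP-D3(BJ)/def2-SVP in the gas phase. After that comes a reaction energy of -54.6 kcal/mol in electronic energy between the separate, relaxed molecules of the two sides at ωB97X-D/def2-SVP//B3LYP-D3(BJ)/def2-SVP in the gas phase. We close this column with a reaction energy of -53.4 kcal/mol in electronic energy between the separate, relaxed molecules of the two sides at ωB97X-D/6-311+G(d,p)//B3LYP-D3(BJ)/def2-SVP in the gas phase.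

Back to the barrier, and to the question of how far each level stands from the geometry's own, taken in the same order. We begin with the first single point: from B3LYP-D3(BJ)/def2-SVP to B3LYP-D3(BJ)/6-31G(d)//B3LYP-D3(BJ)/def2-SVP the barrier, counted from the separated molecules, falls by 1.6 kcal/mol; both barriers are in electronic energy in the gas phase. Moving along the board, from B3LYP-D3(BJ)/def2-SVP to M06-2X/def2-TZVP//B3LYP-D3(BJ)/def2-SVP the barrier, counted from the separated molecules, rises by 16.4 kcal/mol; both barriers are in electronic energy in the gas phase. For the next entry, from B3LYP-D3(BJ)/def2-SVP to ωB97M-V/def2-TZVP//B3LYP-D3(BJ)/def2-SVP the barrier, counted from the separated molecules, rises by 11.8 kcal/mol; both barriers are in electronic energy in the gas phase. We go on to the next pair: from B3LYP-D3(BJ)/def2-SVP to ωB97X-D/def2-SVP//B3LYP-D3(BJ)/def2-SVP the barrier, counted from the separated molecules, rises by 10.0 kcal/mol; both barriers are in electronic energy in the gas phase. And for the final entry, from B3LYP-D3(BJ)/def2-SVP to ωB97X-D/6-311+G(d,p)//B3LYP-D3(BJ)/def2-SVP the barrier, counted from the separated molecules, rises by 8.5 kcal/mol; both barriers are in electronic energy in the gas phase.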